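Question: how does the acetyl group of `C=[C:4]([C:5](C)=O)[C:9](=[O:6])O` travel from carbon to oxygen to give `C=C=C(O)OC(C)=O`, where along the path does the top lie, and how high is it?

Start with the drawn structures. C4 is the inner carbon of a terminal double bond and carries two carbonyl groups. One is the acetyl group, whose carbonyl carbon is C5 and which also bears a methyl group. The other is the carboxylic acid group, with C9 as its carbon, O6 as its carbonyl oxygen and a hydroxyl group beside it. In the product C5 is attached to O6, and C4 is the middle carbon of an allene. Four bonds are involved. C5-O6 forms. C5-C4 breaks. C9-C4 rises to a double bond. C9-O6 drops to a single bond. The four reacting atoms C4, C9, O6 and C5 make up a ring of four atoms at the transition state.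

What would one say from the structures alone? The forecaster pictured the step as an attack of the carbonyl oxygen O6 on the ketone carbon C5. It reasoned that the new bond to oxygen would advance ahead of the cleavage, because an unassisted break from the vinylic carbon should leave a very poor fragment. The forecaster held that formation followed by cleavage over a single saddle point would amount to a path in two stages. The forecaster judged the step to be endothermic with the carbon-carbon cleavage as the hard part, so the transition state should sit close to the product side. The forecaster thought that an unassisted acyl shift through a four-membered ring should be expensive, and that building the allene would add to the cost.

Now follow the path from the reactant end. Two conventions are needed. On energies, unless something else is named, an energy here is an electronic energy at B3LYP-D3(BJ)/def2-SVP in the gas phase, and a barrier is counted from the minimum at the reactant end of the path. On bonding, the bond orders are of Wiberg's kind, in the IAO basis.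

The thing to watch at each stop is the acetyl carbon C5 and its two partners, O6 on one side and C4 on the other. The calculation finds that at 26% of the stretch of the path in which the bonds change the electronic energy at B3LYP-D3(BJ)/def2-SVP in the gas phase is 35.2 kcal/mol above the minimum at the reactant end of the path, with C5-O6 at 2.06 Å (bond order 0.13), C5-C4 at 1.72 Å (0.81).

Next, look at the same two contacts at the top of the profile. There, by the calculation, at 60% of that stretch the energy is 64.4 kcal/mol, with C5-O6 at 1.66 Å (bond order 0.56), C5-C4 at 2.12 Å (0.33).

Where does that top lie on the way? On the position, the blind forecast that the transition state would be late holds: judged by how far the bond changes have come, the transition state is late.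

Do the two bonds at C5 change one after the other? On the sequence, the forecast that C5-O6 would change before C5-C4 along the path has the numbers leaning against it: the bond orders put the breaking of C5-C4 ahead, though not by enough on every measure for a firm call. On the shape of the path, the forecast that the path would run in two stages does not hold: the path runs in one stage.

How high is the climb? The calculation gives a barrier of 64.4 kcal/mol in electronic energy above the minimum at the reactant end of the path at B3LYP-D3(BJ)/def2-SVP in the gas phase. A single-point energy on the same geometries gives a barrier of 65.6 kcal/mol in electronic energy above the minimum at the reactant end of the path at ωB97M-V/def2-TZVP//B3LYP-D3(BJ)/def2-SVP in the gas phase. On the height, the blind forecast of 46.0 kcal/mol for the barrier in electronic energy above the minimum at the reactant end of the path at B3LYP-D3(BJ)/def2-SVP in the gas phase came out 18.4 kcal/mol too low.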